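At the reactant end of the path two separate molecules face each other: `CC(=O)[C:3]#[N+:9][O-:2]` and `CO[CH:4]=[CH2:8]`. In the nitrile oxide, C3 carries the acetyl group and is drawn with a triple bond to N9, which bears the formal positive charge; O2, on the other side of N9, bears the formal negative charge. In the vinyl ether, C4 carries the methoxy group and is doubly bonded to the methylene end C8. The product `CO[C@@H:4]1[C:3](C(C)=O)=[N:9][O:2][CH2:8]1` shows what has to happen. Two bonds form, C3-C4 and O2-C8. The bond C3-N9 drops to a double bond and C4-C8 drops to a single bond. The ring of the product has five members, and the methoxy group on C4 stands next to the carbon that carries the acetyl group. At the transition state the reacting atoms C3, N9, O2, C8 and C4 likewise form a ring of five atoms.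

The structures leave several things open. How high is the barrier? Where along the path does the transition state lie? Does the path run through in one stage, or does it pause at some point between the closing of the two new bonds?

Two conventions are needed to follow the path. For the energies, the level is B3LYP-D3(BJ)/def2-SVP in the gas phase and the energies are given in electronic energy, unless something else is named; a barrier is counted from the complex of the two partners. For the bonds, the bond orders are of Wiberg's kind, in the IAO basis.

The place to look at near the start is the pair of gaps between the ends of the two molecules, from C3 to C4 and from O2 to C8: at 3% of the stretch of the path in which the bonds change the electronic energy at B3LYP-D3(BJ)/def2-SVP in the gas phase is 10.4 kcal/mol above the complex of the two partners, with C3-C4 at 2.52 Å (bond order 0.06), O2-C8 at 2.60 Å (0.05).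

The next thing to look for is the top of the profile. In the calculation, the transition state lies at 37% of the stretch of the path in which the bonds change, and judged by how far the bond changes have come, the transition state is early. The climb to that point comes out as an 18.3 kcal/mol barrier in electronic energy above the complex of the two partners at B3LYP-D3(BJ)/def2-SVP in the gas phase. A single-point energy on the same geometries gives a 22.0 kcal/mol barrier in electronic energy above the complex of the two partners at ωB97M-V/def2-TZVP//B3LYP-D3(BJ)/def2-SVP in the gas phase.

As for the shape of the profile, the path has a single stage. Each of the two new bonds has its own midpoint on the way: C3-C4 is half changed at 47% of the stretch of the path in which the bonds change, and O2-C8 is half changed at 56% of that stretch.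

Beyond these midpoints the same two distances remain the thing to watch, now as bonds of a closing ring, with the energy set against that of the starting complex: at 75% of the stretch of the path in which the bonds change the electronic energy at B3LYP-D3(BJ)/def2-SVP in the gas phase is 1.2 kcal/mol below the complex of the two partners, with C3-C4 at 1.72 Å (bond order 0.83), O2-C8 at 1.92 Å (0.67).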